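`C=C[C:4]#[N+:1][O-:7].C/[CH:9]=[CH:2]/C=O`

A vinyl group sits on C4, the carbon of the nitrile oxide `C=C[C:4]#[N+:1][O-:7]`. C4 is joined by a triple bond to N1, which carries the formal positive charge, and O7 on N1 carries the formal negative charge. The other molecule, `C/[CH:9]=[CH:2]/C=O`, is crotonaldehyde, an (E) alkene: its double bond joins C9, which bears a methyl group, to C2, which bears the aldehyde group, and each of these two carbons also holds one hydrogen. The reaction as drawn is `C=C[C:4]#[N+:1][O-:7].C/[CH:9]=[CH:2]/C=O>>C=C[C:4]1=[N:1][O:7][C@@H:2](C=O)[C@@H:9]1C`. The new bond C4-C9 forms between the carbon of the nitrile oxide and the alkene carbon with the methyl group, and the new bond O7-C2 forms between the oxygen and the alkene carbon with the aldehyde group. In the same step, C4-N1 drops to a double bond and C9-C2 drops to a single bond. The reacting atoms form a ring of five atoms at the transition state, where the aldehyde carbonyl is s-cis to the reacting C9-C2 double bond. The product `C=C[C:4]1=[N:1][O:7][C@@H:2](C=O)[C@@H:9]1C` is an isoxazoline, and the formal charges of the nitrile oxide are absent from its drawn structure. Its ring has five atoms, which run C4, N1, O7, C2, C9 and back to C4. The vinyl group stays on C4, outside the ring. The methyl group stays on C9, the neighbour of C4, and the aldehyde group stays on C2, the neighbour of O7. C2 and C9 each keep one hydrogen and are drawn as stereocentres. The vinyl double bond and the aldehyde carbonyl stand in the product as they stand in the reactants.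
For this reaction's class there is a card, counted over 30 reactions that we computed ourselves; as drawn, each is a 1,3-dipolar cycloaddition of a nitrile oxide to an alkene, and each has a path that joins its two ends; all of them pair a nitrile oxide with an (E)-1,2-disubstituted alkene, come from parent structures in which the group on the nitrile oxide's carbon and the (E) group across the double bond from the methyl group are varied, and have 9 to 11 non-hydrogen atoms in all. The level is ωB97M-V/def2-TZVP//B3LYP-D3(BJ)/def2-SVP in the gas phase, the energies are electronic, and a barrier counts from the separated molecules. On the card the middle eight tenths of the barriers run from 8.8 kcal/mol to 14.7 kcal/mol, around a median of 11.7 kcal/mol. How far such an estimate carries, the members show: left out in turn and given the median of the others, they are missed by 2.4 kcal/mol on the mean; for 43% of them the estimate lies within two kcal/mol. The card's estimate for this reaction, made without it, comes to 11.4 kcal/mol. The barrier from the calculation itself is 14.4 kcal/mol. This barrier lies inside the span in which eight of ten of the card's barriers lie. The estimate missed by 3.0 kcal/mol, too low; that is larger than the card's mean error of 2.4 kcal/mol. At the saddle point, for C4-C9 eight of ten of the card's reactions have 2.12 Å to 2.23 Å, the card estimates 2.20 Å, and the calculation gives 2.12 Å; for O7-C2 eight of ten of the card's reactions have 2.19 Å to 2.61 Å, the card estimates 2.38 Å, and the calculation gives 2.41 Å. Judged by how far the bond changes have come, the transition state is early.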